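Bonds to make and break, by label, in `[CH3:6][OH:4].C[C@H](c1ccccc1F)[CH:3]=[O:9]>>[CH2:6]=[O:4].C[C@H](c1ccccc1F)[CH2:3][OH:9]`: H6-C3 and H4-O9 form, H6-C6 and O4-H4 break. The step drawn here, read from left to right, is an uncatalysed transfer of two hydrogens from an alcohol to a carbonyl group.

Now the two molecules, for when I reread this. The alcohol is methanol, `[CH3:6][OH:4]`, and it is a tiny molecule: C6 carries three hydrogens, H6 among them, and a single bond to O4, and O4 carries H4. So both hydrogens that have to transfer sit on adjacent atoms of methanol, one on the carbon and one on the oxygen. The carbonyl partner is the aldehyde `C[C@@H]([CH:3]=[O:9])c1ccccc1F`. C3 is its carbonyl carbon, double-bonded to O9 and bearing one hydrogen. C3 is also bonded to a stereocentre, which bears a methyl group, a hydrogen and a benzene ring. The ring is six-membered, with a fluorine on the ring carbon next to the point of attachment. O9 bears nothing but C3. Everything is neutral as drawn, and the stereocentre is drawn with the same arrangement on both sides. H6 passes from carbon to carbon, H4 from oxygen to oxygen.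

On the methanol side, C6-O4 rises to a double bond, which gives formaldehyde, `[CH2:6]=[O:4]`, with two hydrogens left on C6. On the aldehyde side, C3-O9 drops to a single bond, which gives the primary alcohol `C[C@@H]([CH2:3][OH:9])c1ccccc1F`, where C3 now bears the former H6 and O9 bears the former H4.

Geometries from B3LYP-D3(BJ)/def2-SVP; on them electronic energies in the gas phase, barriers from the separated molecules. At M06-2X/def2-TZVP this step's barrier is 28.9 kcal/mol, at ωB97M-V/def2-TZVP 30.2 kcal/mol: a move by +1.3 kcal/mol. For that change the class's median is +1.3 kcal/mol over 92 steps computed alike; eight of ten lie between +0.9 kcal/mol and +1.6 kcal/mol; this step lies inside that span. In eight of ten or more of these steps the class's median, added to the barrier at M06-2X/def2-TZVP, gave the barrier at ωB97M-V/def2-TZVP to within 0.4 kcal/mol: on a next step of the class computed alike allow for that much. On this step itself 28.9 kcal/mol with the median added gives 30.2 kcal/mol, 0.0 kcal/mol from the 30.2 kcal/mol at ωB97M-V/def2-TZVP: within that allowance; taken as it is, the barrier at M06-2X/def2-TZVP misses that at ωB97M-V/def2-TZVP by 1.3 kcal/mol; this step is itself among the 92 steps counted.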